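`COC(=O)C[N:3]=[N+:7]=[N-:2].c1coc([C:5]#[CH:9])n1`

N3-C9 and N2-C5 are the bonds to be made in `COC(=O)C[N:3]=[N+:7]=[N-:2].c1coc([C:5]#[CH:9])n1>>COC(=O)C[n:3]1[n:7][n:2][c:5](-c2ncco2)[cH:9]1`. As drawn, from left to right, this step is a 1,3-dipolar cycloaddition of an azide to an alkyne. The left side holds two molecules. The azide `COC(=O)C[N:3]=[N+:7]=[N-:2]` is methyl azidoacetate: a chain of three nitrogens, N3, N7 and N2, in which N3 is bonded to a methylene carbon and that carbon to the ester group. N7 carries a formal positive charge, and N2, the free end of the chain, carries a formal negative charge. The alkyne `[CH:9]#[C:5]c1ncco1` is an oxazole with an ethynyl group: C5 and C9 are joined by a triple bond, C5 is bonded to the oxazole carbon that lies between the ring oxygen and the ring nitrogen, and C9 is the terminal carbon, carrying one hydrogen. The right side holds a single molecule, the triazole `COC(=O)C[n:3]1[cH:9][c:5](-c2ncco2)[n:2][n:7]1`. Its new ring has five atoms, three nitrogens and two carbons. Around that ring, N3 is bonded to N7, N7 to N2, N2 to C5, C5 to C9, and C9 back to N3, with the hydrogen-bearing C9 standing between N3 and C5. Each pair of atoms bonded on the left stays bonded on the right. N3-N7 and N7-N2 are drawn as double bonds in the azide and C9-C5 as a triple bond in the alkyne; all three are drawn as ring bonds in the triazole. The comparison is of electronic energies in the gas phase; the geometries come from B3LYP-D3(BJ)/def2-SVP and stay the same at both levels; a reaction energy is the difference between the separate, relaxed molecules of the two sides. This step's reaction energy is -74.7 kcal/mol at M06-2X/def2-TZVP and -78.0 kcal/mol at ωB97M-V/def2-TZVP: a shift of -3.3 kcal/mol. For this class (427 counted steps), shifts run from -4.5 kcal/mol to -3.1 kcal/mol in eight cases of ten, with a median of -3.5 kcal/mol; this step is among those counted and lies inside that span. For a further step of this class, its reaction energy at M06-2X/def2-TZVP less 3.5 kcal/mol stands for the one at ωB97M-V/def2-TZVP; 1.0 kcal/mol is the margin, as far as that span reaches from the median; it is the shift's spread that the margin measures: how near either level comes to the true value is another matter. This step by the rule: -74.7 kcal/mol less 3.5 kcal/mol comes to -78.2 kcal/mol; at ωB97M-V/def2-TZVP the calculation gives -78.0 kcal/mol, a gap of 0.2 kcal/mol, inside the margin.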